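The forecaster saw the drawn structures and the bonds that change, and it saw no number from any calculation. The step as drawn is `N1(CCN(CC1)c1oc2c(c[c:3]([Cl:5])cc2CC)n1)C.c1c[c:9](ccc1)[O-:8]>>c1c2c(oc(N3CCN(C)CC3)n2)c(c[c:3]1[O:8][c:9]1ccccc1)CC.[Cl-:5]`. On the left the substrate carries Cl5 on the ring carbon C3, and the phenoxide carries its negative charge on O8, which is bonded to C9 of a benzene ring. On the right the C3-O8 bond has formed, the C3-Cl5 bond has broken, and chloride stands alone as an anion. A piperazine ring bearing a methyl group hangs on the five-membered ring of the substrate, and an ethyl group stands on its six-membered ring. What happens here is an attack by an anion at a halogen-bearing aromatic carbon.

From these drawings the forecaster reasoned that the ring had no group able to hold negative charge. It expected the heteroatoms of the fused frame to give only slight help. The forecaster concluded that no stable addition intermediate should form, and it pictured one transition state with phenoxide and chloride both partly bound to C3. It judged phenoxide a weak nucleophile since its charge was spread out. The forecaster assumed that attraction between the two partners would lower the electronic energy, but it reasoned that joining two species would cost entropy. It expected the free energy barrier to stand above the electronic one on that account. The forecaster pictured C3-Cl5 stretched at the saddle point, and it expected C3-O8 to be clearly longer there than in the product ether.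

Now for what a chemist can actually read from the calculation.

The origin of coordinates and energies is OrbMol v2 (a neural network potential). Barriers count from the separated molecules, in gas-phase free energy (Grimme's treatment of low modes, 298 K, 1 atm).

How high does the step stand? The computation shows a barrier of 29.8 kcal/mol. The blind guess of 32.0 kcal/mol for the barrier lies 2.2 kcal/mol over the calculated value. The barrier rests on a single starting conformer.

Next, how far have the bonds changed at the transition state? Wiberg bond orders and charges are from GFN2-xTB. The saddle point has a bond order of 0.72 for C3-O8 at the transition state, a bond order of 0.71 for C3-Cl5 and a bond order of 1.09 for C9-O8. Charge moves between the two reacting molecules as well: the phenoxide has given up electron density at the saddle point, and the substrate has taken up electron density at the saddle point.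

That leaves the distances. On the chlorine side the substrate shows C3-Cl5 of length 1.75 Å at the reactant end of the path, and the optimised saddle point shows C3-Cl5 of length 1.93 Å at the saddle point. The guess of 2.12 Å for C3-Cl5 is 0.19 Å longer than the calculated value. On the oxygen side the structures show C3-O8 measuring 1.58 Å at the transition state and a C3-O8 distance of 1.39 Å at the path's product end. The blind forecast of 1.82 Å for C3-O8 at the transition state is 0.24 Å longer than the calculated value. The potential was fitted to ωB97M-V/def2-TZVPD. The energy of the saddle point was lowered by three tenths of a kcal/mol, to agree with DFT on similar steps.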